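Student: How high is the barrier when this azide closes to a ring, and is that one number or several?

Tutor: Begin with the drawing: `COC/[C:7](=[N:8]\C)[N:5]=[N+:1]=[N-:6]>>COC[c:7]1[n:8](C)[n:6][n:1][n:5]1`. On the left, C7 carries three things: the methoxymethyl group through its methylene carbon, a double bond to N8, and a single bond to N5. N8 carries a methyl group, and that is its one substituent besides C7. N5 is the inner end of the azide chain: it is double-bonded to N1, and N1 is double-bonded to N6. N1 bears a formal plus charge and N6 a formal minus charge. None of the atoms N8, C7, N5, N1 and N6 carries a hydrogen. Now read along them in that order. They make a chain of five atoms, with the methyl-bearing nitrogen at one end and the negatively charged terminal nitrogen at the other. Joining those two ends is the whole change in connectivity: N8-N6 is the one new bond, and the drawing shows no bond broken. Both sides hold the same atoms, so the reaction is an isomerisation. On the right, N8 is bonded to C7, to N6 and to its methyl group, and C7 keeps the methoxymethyl group and sits between N8 and N5. The drawn double bond N8-C7 and the drawn single bond C7-N5 both end up as bonds of the ring, as do the bonds along the azide chain. The product is a tetrazole, a five-membered ring of four nitrogens and one carbon, with a methyl group on one ring nitrogen and the methoxymethyl group on the ring carbon next to it.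

Each number in a solvent rests on single points at the gas-phase geometries, in electronic energy at B3LYP-D3(BJ)/def2-SVP, and is set against the gas phase; the barrier is counted from the minimum at the reactant end of the path; up to 0.5 kcal/mol counts as about the same. The calculation finds a barrier of 12.8 kcal/mol in the gas phase. In acetonitrile the conductor-like model lowers the barrier by 0.6 kcal/mol and SMD lowers it by 1.4 kcal/mol. In toluene the conductor-like model lowers the barrier by 0.3 kcal/mol and SMD lowers it by 1.0 kcal/mol: the first counts as about the same as in the gas phase. Acetonitrile and toluene leave the barrier about where the other does, 0.3 kcal/mol apart, both in the conductor-like model. By charge is meant the IAO charge. The labelled atoms are C7, the carbon bearing the methoxymethyl group, N8, the nitrogen bearing the methyl group, and N5, N1 and N6, the three nitrogens of the azide chain; at them N8-N6 forms, C7-N5 gains double-bond character, and N8-C7 and N1-N6 lose bond order. At the transition state the labelled atoms bear 0.22 e less charge, signs aside, than at the reactant end of the path. In every 100 steps computed alike whose labelled atoms bear over 0.10 e less charge, signs aside, at the transition state, acetonitrile in the conductor-like model lowers the barrier in 31, raises it in 32 and leaves it about the same in 37: this step belongs to the 31 with the lower barrier; in SMD acetonitrile lowers this step's barrier.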